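The ring of atoms in which the bonds change at the saddle point of `C[Si](C)(C)O/[CH:2]=[CH:1]/[CH:6]=[CH2:8].N#C[C:5]#[CH:9]>>C[Si](C)(C)O[C@@H:2]1[CH:1]=[CH:6][CH2:8][CH:9]=[C:5]1C#N` has six members: C2, C1, C6 and C8 from the chain of four carbons, C9 and C5 from the triple bond. The step drawn here, read from left to right, is a Diels-Alder reaction with an alkyne as the dienophile. C2 carries the trimethylsilyloxy group and C5 carries the cyano group. C8-C9 and C2-C5 are the two new bonds. C8-C6 drops to a single bond, C1-C2 drops to a single bond, and C6-C1 rises to a double bond. The product is a six-membered ring that holds C9-C5 as a double bond.

A chemist planning this step asks two plain things. How high is the barrier, and how far does that number differ from level to level? The saddle point and the minima on both sides were optimised at B3LYP-D3(BJ)/def2-SVP, and every other level used here is a single point on those structures. The level is B3LYP-D3(BJ)/def2-SVP in the gas phase, the energies are given in electronic energy and a barrier is counted from the separated molecules, unless something else is named.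

Take the differences first. For a change of basis set alone, set against B3LYP-D3(BJ)/def2-SVP, B3LYP-D3(BJ)/def2-TZVP//B3LYP-D3(BJ)/def2-SVP raises the barrier, counted from the separated molecules, by 4.1 kcal/mol; both barriers are in electronic energy in the gas phase. For a change of functional on that same basis set, set against B3LYP-D3(BJ)/def2-SVP, PBE0-D3(BJ)/def2-TZVP//B3LYP-D3(BJ)/def2-SVP raises the barrier, counted from the separated molecules, by 2.0 kcal/mol; both barriers are in electronic energy in the gas phase. A third functional comes in on the basis set of the geometry, where set against B3LYP-D3(BJ)/def2-SVP, ωB97X-D/def2-SVP//B3LYP-D3(BJ)/def2-SVP raises the barrier, counted from the separated molecules, by 5.1 kcal/mol; both barriers are in electronic energy in the gas phase. Give that third functional the other basis set, and set against B3LYP-D3(BJ)/def2-SVP, ωB97X-D/def2-TZVP//B3LYP-D3(BJ)/def2-SVP raises the barrier, counted from the separated molecules, by 9.0 kcal/mol; both barriers are in electronic energy in the gas phase. For a fourth functional, set against B3LYP-D3(BJ)/def2-SVP, ωB97M-V/def2-TZVP//B3LYP-D3(BJ)/def2-SVP raises the barrier, counted from the separated molecules, by 9.3 kcal/mol; both barriers are in electronic energy in the gas phase.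

What, then, does each level give for the barrier itself? The list opens with the geometry's own level, at a barrier that comes to 5.9 kcal/mol in electronic energy above the separated molecules at B3LYP-D3(BJ)/def2-SVP in the gas phase. The change of basis set gives a barrier that comes to 10.0 kcal/mol in electronic energy above the separated molecules at B3LYP-D3(BJ)/def2-TZVP//B3LYP-D3(BJ)/def2-SVP in the gas phase. The second functional gives a barrier that comes to 7.9 kcal/mol in electronic energy above the separated molecules at PBE0-D3(BJ)/def2-TZVP//B3LYP-D3(BJ)/def2-SVP in the gas phase. With the third functional, the calculation has a barrier that comes to 11.0 kcal/mol in electronic energy above the separated molecules at ωB97X-D/def2-SVP//B3LYP-D3(BJ)/def2-SVP in the gas phase, and then a barrier that comes to 14.9 kcal/mol in electronic energy above the separated molecules at ωB97X-D/def2-TZVP//B3LYP-D3(BJ)/def2-SVP in the gas phase. The fourth functional closes the list with a barrier that comes to 15.2 kcal/mol in electronic energy above the separated molecules at ωB97M-V/def2-TZVP//B3LYP-D3(BJ)/def2-SVP in the gas phase.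

Now the energy of the whole step, from the two starting molecules to the ring, in the same order of levels. The geometry's own level gives a reaction energy of -63.7 kcal/mol in electronic energy between the separate, relaxed molecules of the two sides at B3LYP-D3(BJ)/def2-SVP in the gas phase, and the change of basis set gives a reaction energy of -57.3 kcal/mol in electronic energy between the separate, relaxed molecules of the two sides at B3LYP-D3(BJ)/def2-TZVP//B3LYP-D3(BJ)/def2-SVP in the gas phase. The second functional comes out at a reaction energy of -67.9 kcal/mol in electronic energy between the separate, relaxed molecules of the two sides at PBE0-D3(BJ)/def2-TZVP//B3LYP-D3(BJ)/def2-SVP in the gas phase. The third functional has a reaction energy of -70.3 kcal/mol in electronic energy between the separate, relaxed molecules of the two sides at ωB97X-D/def2-SVP//B3LYP-D3(BJ)/def2-SVP in the gas phase, and then a reaction energy of -63.9 kcal/mol in electronic energy between the separate, relaxed molecules of the two sides at ωB97X-D/def2-TZVP//B3LYP-D3(BJ)/def2-SVP in the gas phase. The fourth functional gives a reaction energy of -64.6 kcal/mol in electronic energy between the separate, relaxed molecules of the two sides at ωB97M-V/def2-TZVP//B3LYP-D3(BJ)/def2-SVP in the gas phase.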